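How far must the two new bonds get before this ring is past its barrier? I write the step down: `c1ccc([C:9]#[N+:1][S-:6])cc1.CC(=O)[C:3](C)=[CH2:8]>>CC(=O)[C@:3]1(C)[S:6][N:1]=[C:9](c2ccccc2)[CH2:8]1`.

The step drawn here, read from left to right, is a 1,3-dipolar cycloaddition of a nitrile sulfide to an alkene.

Partner A is `[S-:6][N+:1]#[C:9]c1ccccc1`, which bears N1, S6 and C9, and partner B is `[CH2:8]=[C:3](C)C(C)=O`, which bears C3 and C8.

Now I read the atoms. In partner A, C9 carries the phenyl ring and a triple bond to N1, and N1 carries S6. S6 has the formal negative charge, N1 the formal positive one. In partner B, C8 is the methylene end of the double bond, and C3 is its other end. C3 also carries a methyl group and the carbonyl group. I pair the ends. C9-C8 forms. S6-C3 forms. C8-C3 drops to a single bond. C9-N1 is drawn triple on the left and double on the right. The product holds a five-membered ring.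

Three things stay open. How long are the new bonds at the saddle point? Which partner gives electrons? How much does each partner pay to bend into shape?

I go to the saddle point. In the optimised structure I find lengths of 2.22 Å for C9-C8 and 2.88 Å for S6-C3 at the transition state. Those are the distances. Now the progress. The charges are IAO charges and the bond orders are of Wiberg's kind, in the IAO basis, at B3LYP-D3(BJ)/def2-SVP. C9-C8 has made 29% of its change in bond order at the transition state, and S6-C3 has made 19% of its change in bond order. On average the two forming bonds stand at 24% of their change in bond order. I commit to the position: this is an early transition state. And the shape of the path? The path runs in one stage.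

Electrons next, and I follow the charge. Partner A has given up 0.06 e of charge at the transition state, and partner B has taken up 0.06 e of charge at the transition state. I check the orbitals. The gap from the HOMO of partner A to the LUMO of partner B at B3LYP-D3(BJ)/def2-SVP, 4.2 eV, is smaller than the gap from the HOMO of partner B to the LUMO of partner A at B3LYP-D3(BJ)/def2-SVP, 4.9 eV.

Now the height. Here the level is M06-2X/def2-TZVP//B3LYP-D3(BJ)/def2-SVP in the gas phase, energies are told in free energy (harmonic, 1 atm) and a barrier is measured from the complex of the two partners, save where something else is named. The calculation gives a barrier of 16.9 kcal/mol above the complex of the two partners, in free energy (harmonic, 1 atm) at M06-2X/def2-TZVP//B3LYP-D3(BJ)/def2-SVP in the gas phase.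

Then I price the bending. The electronic distortion energy of partner A at B3LYP-D3(BJ)/def2-SVP in the gas phase, 12.1 kcal/mol, is larger than that of partner B, 6.0 kcal/mol. Now I turn to the separated molecules: the 12.1 kcal/mol of electronic energy to distort partner A, the 6.0 kcal/mol of electronic energy to distort partner B and the electronic interaction energy of -15.8 kcal/mol between them add up to the barrier of 2.3 kcal/mol in electronic energy above the separated molecules at B3LYP-D3(BJ)/def2-SVP in the gas phase.

Where does the step end? The computed profile closes with a -32.1 kcal/mol reaction energy between the minima at the two ends of the path, in free energy (harmonic, 1 atm) at M06-2X/def2-TZVP//B3LYP-D3(BJ)/def2-SVP in the gas phase.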